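Which bonds have to be made, and which broken, in `C[C:8]#[N+:4][CH2-:2].COc1ccccc1[C:7]#[C:5]C>>COc1ccccc1[C:7]1=[C:5](C)[C:8](C)=[N:4][CH2:2]1`?

As drawn, from left to right, this step is a 1,3-dipolar cycloaddition of a nitrile ylide to an alkyne.

Two bonds form. C8-C5 is a new bond between the nitrile carbon of the ylide and one alkyne carbon, and C2-C7 is a new bond between the methylene end of the ylide and the other alkyne carbon. No atom leaves its partner, and no bond breaks outright. C8-N4 drops to a double bond from the triple bond drawn in the ylide, and C5-C7 drops to a double bond from the triple bond of the alkyne.

What does each partner bring? The nitrile ylide `[CH2-:2][N+:4]#[C:8]C` is a short open chain in which N4 bears the formal positive charge and C2 the formal negative charge. The alkyne `CC#Cc1ccccc1OC` is uncharged.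

What sits at the reacting atoms? C8 carries a methyl group, and C2 carries two hydrogens. C5 carries a methyl group as well. C7 carries a benzene ring with a methoxy group on the ring carbon next to the one bonded to C7.

What comes out? In the product `COc1ccccc1[C:7]1=[C:5](C)[C:8](C)=[N:4][CH2:2]1`, the atoms C2, N4, C8, C5 and C7 make up a five-membered ring, and the molecule carries no formal charge.

No structure was relaxed in a solvent model: each such model acts on the gas-phase geometries as they are; one level serves throughout, B3LYP-D3(BJ)/def2-SVP, and the energies are electronic; a barrier is counted from the separated molecules.

This step's barrier is 6.2 kcal/mol in the gas phase and 7.2 kcal/mol in a conductor-like polarizable continuum model of toluene; the shift with the change of medium is +1.0 kcal/mol.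

In the class as counted, 305 steps, the barrier shifts by a median of +1.0 kcal/mol, in eight of ten steps by +0.6 kcal/mol to +1.4 kcal/mol; this step, itself counted, lies within that span.

As for a further step of this class, the barrier in the gas phase plus 1.0 kcal/mol serves as the estimate of the one in the conductor-like model of toluene; the margin that goes with the estimate is 0.4 kcal/mol, the span's greatest distance from the median; the margin is as wide as the shift scatters in the class and says nothing of a model's accuracy.

For the step at hand, 6.2 kcal/mol plus 1.0 kcal/mol gives 7.2 kcal/mol, the very value computed in the conductor-like model of toluene, to the tenth; had nothing been added, 1.0 kcal/mol would lie between the two.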